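What does this step do to its atoms, and what becomes of its barrier?

Let us start from the drawing, atom by atom: `[BH3-:7][NH3+:9].c1cc([C:6](C2CC2)=[O:2])co1>>[BH2:7][NH2:9].c1cc([C@@H:6](C2CC2)[OH:2])co1`.

As drawn, from left to right, this step is a transfer of two hydrogens from an amine borane to a carbonyl group.

On the left stand two molecules. In the amine borane, B7 and N9 are bonded, each carries three hydrogens, and the formal charges are minus on boron and plus on nitrogen. Among those hydrogens, H7 sits on B7 and H9 on N9. The ketone has its carbonyl group at C6 and O2. C6 bears a cyclopropyl group and a furan ring. The cyclopropyl ring has three carbons; the furan ring has five atoms, one of them oxygen, and the link to the ketone stands on a ring carbon with no bond to that oxygen. H7 passes from B7 to C6: B7-H7 breaks and the new bond H7-C6 forms. H9 passes from N9 to O2: H9-N9 breaks and the new bond H9-O2 forms. C6-O2 drops to a single bond. On the right, the ketone has become an alcohol whose C6 holds the former H7, O2 and both rings, drawn with one definite configuration. The other product carries two hydrogens on B7 and two on N9, and both atoms are drawn uncharged.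

One level serves throughout, B3LYP-D3(BJ)/def2-SVP, and the energies are electronic; the zero of every barrier is the separated molecules; no structure was relaxed in a solvent model: each such model acts on the gas-phase geometries as they are.

This step's barrier is 4.8 kcal/mol in the gas phase and 10.5 kcal/mol in a conductor-like polarizable continuum model of toluene: the change of medium shifts the barrier by +5.7 kcal/mol.

With 62 steps of this class counted, the shift of the barrier has +5.3 kcal/mol as its median and +4.6 kcal/mol to +5.9 kcal/mol as the span of eight in ten; this step is one of the counted; it lies within that span.

Turning to a further step of this class, its barrier in the gas phase plus 5.3 kcal/mol stands for the one in the conductor-like model of toluene, the margin being 0.7 kcal/mol, the span's greatest distance from the median; the margin takes up the spread of the shift: how near a continuum model comes to a real solvent is another matter.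

Carried out on this step, the rule gives 4.8 kcal/mol plus 5.3 kcal/mol, that is 10.1 kcal/mol, and the calculation in the conductor-like model of toluene has 10.5 kcal/mol, and that leaves 0.4 kcal/mol, inside the margin; had nothing been added, 5.7 kcal/mol would lie between the two.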